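`Fc1cccc([C@@H:7]2[CH2:8][C@@H:4]3[CH:10]=[CH:11][C@H:5]2[CH:2]=[CH:9]3)c1>>Fc1cccc([CH:7]=[CH2:8])c1.[cH:4]1[cH:10][cH:11][cH:5][cH:2][cH:9]1`

`O=C(C(F)(F)F)[C@@H:7]1[CH2:8][C@@H:4]2[CH:10]=[CH:11][C@H:5]1[CH:2]=[CH:9]2>>O=C(C(F)(F)F)[CH:7]=[CH2:8].[cH:4]1[cH:10][cH:11][cH:5][cH:2][cH:9]1`

Each of the two reactions drawn here, read from left to right, is a retro-Diels-Alder loss of an alkene from a bicyclooctadiene to an arene.

The one change between the two structures is the group on C7. In the 3-fluorophenyl member, C7 carries an aromatic ring through one ring carbon, and the fluorine stands meta to that carbon. In the trifluoroacetyl member, C7 carries a carbonyl carbon, which also bears a trifluoromethyl group. The rest of the drawing is shared, labels included. Each reactant has C4 and C5 as bridgeheads, joined by three bridges: the alkene C10-C11, the alkene C2-C9, and the saturated C7-C8 link, with C8 a methylene and C7 bonded to C5. C8 is the end of that link bonded to C4. As drawn, C4-C8 and C5-C7 break in both members, no new bond forms between separate atoms, and C7-C8 rises to a double bond. The changed group therefore stands directly on a reacting atom: C7 is one end of the breaking bond C5-C7. Atoms C4, C10, C11, C5, C2 and C9 end up as the ring of benzene, the product both members share. C7 and C8 leave as the vinyl unit of the other product, still carrying the group: `C=Cc1cccc(F)c1` from the 3-fluorophenyl member, and `C=CC(=O)C(F)(F)F` from the trifluoroacetyl member.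

A gap is called only where it is larger than 1.0 kcal/mol; both media use one set of geometries, optimised in the gas phase; the zero of both barriers is the reactant at its lowest located minimum; the numbers compared are electronic energies at B3LYP-D3(BJ)/def2-SVP.

The barriers in the gas phase are 23.6 kcal/mol for the 3-fluorophenyl member and 18.2 kcal/mol for the trifluoroacetyl member; between the two lies a gap of 5.4 kcal/mol, the trifluoroacetyl member being the lower.

The 3-fluorophenyl member comes to a barrier of 22.8 kcal/mol in a conductor-like polarizable continuum model of acetonitrile, the trifluoroacetyl member to one of 16.2 kcal/mol; between the two lies a gap of 6.6 kcal/mol, the trifluoroacetyl member being the lower.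

Going from the gas phase to the conductor-like model of acetonitrile, the barrier of the 3-fluorophenyl member moves by -0.8 kcal/mol, that of the trifluoroacetyl member by -2.0 kcal/mol; the gap, the trifluoroacetyl member's barrier less the 3-fluorophenyl member's, goes from -5.4 kcal/mol to -6.6 kcal/mol: a move of 1.2 kcal/mol.

Taking the counted pairs of the class together, 130 pairs of 110 reactions, a single barrier moves by a median of 0.6 kcal/mol, the gap of a pair by a median of 0.3 kcal/mol, signs left aside; eight of ten gaps stay within 0.8 kcal/mol; taken over the 61 pairs whose gap is called in the gas phase: the same order in the conductor-like model of acetonitrile in 59, the other order in none, too close to call in 2; this pair is among those counted.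

Should a further pair of this class come up, what the gap is in the gas phase serves as the estimate in the conductor-like model of acetonitrile, and eight of ten stay within 0.8 kcal/mol of that; against a gap's 0.3 kcal/mol, a barrier's own median move is 0.6 kcal/mol: twice as much or more; the 0.8 kcal/mol comes from the spread of the gaps' moves and says nothing of the error of the continuum model.

The gap of this pair moves by 1.2 kcal/mol, which lies beyond the 0.8 kcal/mol that covers eight cases of ten; the order of the two holds, with the trifluoroacetyl member the lower in the gas phase as in the conductor-like model of acetonitrile.

How often such an estimate holds was counted on some computed cases of the class; for further cases it may hold less often.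

On the same geometries the more reliable ωB97M-V/def2-TZVP gives gas-phase barriers of 31.8 kcal/mol for the 3-fluorophenyl member and 26.8 kcal/mol for the trifluoroacetyl member.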